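`C[N@@H+:9](c1ccc(Br)cc1)[BH3-:3].C[CH:7]=[O:1]`

Four bonds are at stake in this case: H9-O1 and H3-C7 have to form, while H9-N9 and B3-H3 have to break, in the reaction `C[N@@H+:9](c1ccc(Br)cc1)[BH3-:3].C[CH:7]=[O:1]>>C[N:9](c1ccc(Br)cc1)[BH2:3].C[CH2:7][OH:1]`. As drawn, from left to right, this step is a transfer of two hydrogens from an amine borane to a carbonyl group. In the amine borane `C[N@@H+:9](c1ccc(Br)cc1)[BH3-:3]`, N9 carries a methyl group, a benzene ring with a bromine atom, H9 and B3; B3 carries H3 and two further hydrogens. As drawn, N9 bears a positive formal charge and B3 a negative one. In the carbonyl partner `C[CH:7]=[O:1]`, C7 carries a methyl group and one hydrogen and is doubly bonded to O1. The drawn products are `C[N:9](c1ccc(Br)cc1)[BH2:3]`, in which B3 remains bonded to N9 and both formal charges are gone, and `C[CH2:7][OH:1]`, in which the former H3 stands on C7 and the former H9 on O1. C7-O1 drops to a single bond. H3 moves from B3 to C7 and H9 from N9 to O1, and the path has to say how these changes are arranged.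

For the energies, the level is B3LYP-D3(BJ)/def2-SVP in the gas phase, the energies are given in electronic energy and a barrier is counted from the complex of the two partners, unless something else is named. Bond orders are Wiberg bond orders in the IAO basis. The bonds to look at along the path are H9-O1 and H3-C7 on the forming side, H9-N9 and B3-H3 on the breaking side. 2% of the way along the stretch of the path in which the bonds change, the electronic energy at B3LYP-D3(BJ)/def2-SVP in the gas phase lies 6.1 kcal/mol above the complex of the two partners; H9-O1 measures 1.64 Å (bond order 0.11), H3-C7 measures 2.05 Å (0.07), H9-N9 measures 1.03 Å (0.77), B3-H3 measures 1.24 Å (0.90).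

Where does the transition state lie? The transition state lies at 39% of the stretch of the path in which the bonds change. How high is it? The calculation gives a barrier that comes to 12.3 kcal/mol above the complex of the two partners, in electronic energy at B3LYP-D3(BJ)/def2-SVP in the gas phase. Beside it stands a barrier that comes to 16.7 kcal/mol above the complex of the two partners, in electronic energy at ωB97M-V/def2-TZVP//B3LYP-D3(BJ)/def2-SVP in the gas phase. How far have the four bonds come at that point? At the transition state the four forming and breaking bonds stand, on average, at 38% of their change in bond order; under 40% counts as early and over 60% as late, so it is early; the per cent of the stretch measures something else, the place on the way. Do H9-O1 and H9-N9 change together or one after the other? Along the path H9-O1 and H9-N9 change together. Along the path the bonds change in one stage. And how do the two bonds at H3 stand to each other at the transition state? At the transition state, B3-H3 and H3-C7 are about equally far along. Which of the two forming bonds, H3-C7 or H9-O1, has come further there? H3-C7 is further along than H9-O1 at the transition state.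

Beyond the transition state, attention turns to H9-N9 and B3-H3, the two bonds that have to break. 73% of the way along the stretch of the path in which the bonds change, the electronic energy at B3LYP-D3(BJ)/def2-SVP in the gas phase lies 4.9 kcal/mol below the complex of the two partners; H9-O1 measures 0.98 Å (bond order 0.77), H3-C7 measures 1.12 Å (0.84), H9-N9 measures 1.74 Å (0.10), B3-H3 measures 1.79 Å (0.10). At 73% of that stretch the path is not yet at its end: the energy there lies 11.3 kcal/mol above the minimum at the product end of the path. The step as a whole comes out with a -16.2 kcal/mol reaction energy between the minima at the two ends of the path, in electronic energy at B3LYP-D3(BJ)/def2-SVP in the gas phase.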